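`CC(C)(C)/[C:4](=[N:3]\C)[N:9]=[N+:8]=[N-:1]`

The bond N3-N1 has to be made in `CC(C)(C)/[C:4](=[N:3]\C)[N:9]=[N+:8]=[N-:1]>>CC(C)(C)[c:4]1[n:3](C)[n:1][n:8][n:9]1`; which bonds, if any, have to be broken?

The step drawn here, read from left to right, is an azide-tetrazole ring closure.

None has to be broken. N3-N1 is the one new bond between atoms, and it links the imine nitrogen N3 to the terminal nitrogen N1 of the azide group.

What are the two molecules? The reactant, `C/[N:3]=[C:4](/[N:9]=[N+:8]=[N-:1])C(C)(C)C`, is an open-chain imine with N3 doubly bonded to C4, and the azide chain runs from C4 through N9 and N8 to N1. The product, `Cn1nnnc1C(C)(C)C`, is a tetrazole. Its ring has five atoms, one carbon and four nitrogens.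

Which bonds change their drawn order? Written with localised double bonds, the ring shows a change at C4. N3-C4 drops to a single bond. C4-N9 rises to a double bond, and the neighbouring N8-N9 drops to a single bond.

Where do the formal charges stand? The reactant has a plus charge on N8 and a minus charge on N1, and the two cancel over the molecule. The product as drawn has no formal charge on any atom.

What sits at the reacting atoms? N3 carries a methyl group and C4 a tert-butyl group, while N1 carries no substituent.

In this class one molecule becomes another; both reaction energies are taken between the reactant and the product, each at its lowest located minimum, the reactant side's energy being taken off the product side's; a single level serves throughout, B3LYP-D3(BJ)/def2-SVP in the gas phase, for geometries and harmonic frequencies too; free energies are for ideal gases at 298.15 K, each species at 1 atm.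

This step's reaction energy is -20.2 kcal/mol in electronic energy and -17.6 kcal/mol in free energy: a correction of +2.6 kcal/mol.

+1.7 kcal/mol is the entropy term by itself: with the count of molecules unchanged, translation carries over and rotation nearly so; zero-point energy and thermal enthalpy make up the other +0.9 kcal/mol of the correction.

Over all 14,077 computed steps in which one molecule becomes another, whatever their class, none larger than 26 non-hydrogen atoms, the correction has a median of 0.0 kcal/mol, and four in five lie between -1.7 kcal/mol and +2.8 kcal/mol; so a step of no known class is estimated by its electronic reaction energy unchanged, with 2.8 kcal/mol as the margin.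

Counting this class alone, 401 steps give a median correction of +2.2 kcal/mol, four in five between +1.9 kcal/mol and +2.7 kcal/mol; this step's own correction lies inside that range.

With the class known, add 2.2 kcal/mol to a further step's electronic reaction energy to get the one in free energy, with a margin of 0.5 kcal/mol (how far that range reaches from its median); a margin here is on the correction alone, not on the reaction energy's own accuracy.

This step by the coarser rule: -20.2 kcal/mol unchanged, against -17.6 kcal/mol from the calculation, a gap of 2.6 kcal/mol, inside that rule's margin of 2.8 kcal/mol.

With the class's median instead, -20.2 kcal/mol plus 2.2 kcal/mol makes -18.0 kcal/mol, 0.4 kcal/mol away from the computed -17.6 kcal/mol, inside the class's margin of 0.5 kcal/mol; of the two the class's rule lands nearer.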